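Student: What does swapping the trifluoromethyl group of the alkyne for a 1,3-dioxolan-2-yl group do to the barrier of its cycloaddition with the azide?

Tutor: Let us begin with the drawings and read them slowly. With the 1,3-dioxolan-2-yl group the reaction is `C=C[N:2]=[N+:3]=[N-:7].C1COC(C[C:8]#[CH:1])O1>>C=C[n:2]1[n:3][n:7][cH:1][c:8]1CC1OCCO1`, and with the trifluoromethyl group it is `C=C[N:2]=[N+:3]=[N-:7].FC(F)(F)C[C:8]#[CH:1]>>C=C[n:2]1[n:3][n:7][cH:1][c:8]1CC(F)(F)F`. The azide `C=CN=[N+]=[N-]` is common to both. The alkynes are `C#CCC1OCCO1` and `C#CCC(F)(F)F`, and the varied group is all that separates them: a carbon bearing three fluorines in one, a ring holding two oxygen atoms in the other.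

Now find the reacting atoms. Two bonds form, N2-C8 and N7-C1, and they close a ring of five atoms: N2, N3, N7, C1 and C8. C1 carries the terminal hydrogen. C8 carries a methylene, and the varied group hangs on that methylene. The group therefore sits on neither carbon that gains a bond, with the methylene between it and C8.

That leaves several open questions. Does a change at this distance move the barrier at all? Does it touch N2-C8, the bond at the carbon nearer the group? Does it reach N7-C1 at the other end of the alkyne? Does charge on the reacting atoms differ? And where does each reaction end?

Take the barrier, and settle the terms for it. Unless the sentence names something else, read every energy as electronic energy at ωB97M-V/def2-TZVP on geometries from B3LYP-D3(BJ)/def2-SVP in the gas phase and every barrier as measured from the separated molecules. In the calculation, going from the trifluoromethyl member to the 1,3-dioxolan-2-yl member lowers the barrier in electronic energy above the separated molecules at ωB97M-V/def2-TZVP//B3LYP-D3(BJ)/def2-SVP in the gas phase by 1.1 kcal/mol, from 20.2 kcal/mol to 19.1 kcal/mol.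

Next, look at each transition state. Charges are IAO charges and bond orders are Wiberg bond orders in the IAO basis, at B3LYP-D3(BJ)/def2-SVP. Ask about N2-C8 at the carbon carrying the methylene, then about N7-C1 at the terminal carbon, and then about the charges on the four atoms that gain a bond. In the optimised structures, the two members are about the same in the share of its change in bond order that N2-C8 has made, the share of its change in bond order that N7-C1 has made, the charge on N2, the charge on N7, the charge on C8 and the charge on C1, all at the transition state.

How do the two new bonds stand against each other within the trifluoromethyl member? N7-C1 and N2-C8 are about equally far along at the transition state of the trifluoromethyl member. And where on the path do the saddle points lie? Computed for both, the transition state is early in both members.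

Now the end of the step. The products are `C=C[n:2]1[n:3][n:7][cH:1][c:8]1CC1OCCO1` and `C=C[n:2]1[n:3][n:7][cH:1][c:8]1CC(F)(F)F`, each with the vinyl group on N2, the methylene on C8 and the hydrogen still on C1. For the whole step, the reaction energy in electronic energy between the separate, relaxed molecules of the two sides at ωB97M-V/def2-TZVP//B3LYP-D3(BJ)/def2-SVP in the gas phase for the trifluoromethyl member, -71.7 kcal/mol, is higher than that for the 1,3-dioxolan-2-yl member, -74.3 kcal/mol.

One more view of the two barriers remains. In the calculation that produced the geometries, the barrier in electronic energy above the separated molecules at B3LYP-D3(BJ)/def2-SVP in the gas phase for the 1,3-dioxolan-2-yl member, 11.5 kcal/mol, is lower than that for the trifluoromethyl member, 13.9 kcal/mol.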